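Both molecules hold a five-membered carbon ring. In `CO[C:3](=O)[C@:6]1(C)[CH:5]=[CH:1][CH:8]=[C:9]1OC` the ring carbon C6 carries a methyl group and the ester carbon C3, and its ring neighbours are C5 and C9. The molecule `CCOC(=O)[C:9]1=[CH:8][CH:1]=[CH:5][C@@:6]1(C)[C:3](=O)OC` has the same skeleton; the one difference is the group on C9, methoxy in one member and ethoxycarbonyl in the other. The step as drawn for the methoxy member is `CO[C:3](=O)[C@:6]1(C)[CH:5]=[CH:1][CH:8]=[C:9]1OC>>CO[C:3](=O)[C@H:5]1[C:6](C)=[C:9](OC)[CH:8]=[CH:1]1`, and `CCOC(=O)[C:9]1=[CH:8][CH:1]=[CH:5][C@@:6]1(C)[C:3](=O)OC>>CCOC(=O)[C:9]1=[C:6](C)[C@H:5]([C:3](=O)OC)[CH:1]=[CH:8]1` is its ethoxycarbonyl counterpart. C3-C5 forms and C3-C6 breaks: the ester group moves from C6 to the neighbouring C5 in the same step. Around the ring, C1-C8 and C6-C9 rise to double bonds, while C5-C1 and C8-C9 drop to single bonds. C9 neither gains nor loses a neighbour; it is bonded to C6, the atom that gives up the ester group, and has no bond to C5, the atom that takes it up.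

Two things stand open. What does the group on C9 do to the barrier of the shift? And what differs between the two transition states, in the bonds that change and in the charges on the reacting carbons?

For the energies in this account, the level is ωB97M-V/def2-TZVP//B3LYP-D3(BJ)/def2-SVP in the gas phase, the energies are given in electronic energy and a barrier is counted from the reactant at its lowest located minimum, unless something else is named. Between the two members, going from the methoxy member to the ethoxycarbonyl member lowers the barrier in electronic energy above the reactant at its lowest located minimum at ωB97M-V/def2-TZVP//B3LYP-D3(BJ)/def2-SVP in the gas phase by 1.8 kcal/mol, from 33.0 kcal/mol to 31.2 kcal/mol.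

At the transition states the account turns to bonds and charges, and charges are IAO charges and bond orders are Wiberg bond orders in the IAO basis, at B3LYP-D3(BJ)/def2-SVP. The group on C9 stands beside C6, an atom of the breaking bond. How far has C3-C6 come in each member? The share of its change in bond order that C3-C6 has made at the transition state of the methoxy member, 49%, is smaller than that at the transition state of the ethoxycarbonyl member, 56%. And how far has the new bond C3-C5 come? The share of its change in bond order that C3-C5 has made at the transition state of the methoxy member, 52%, is larger than that at the transition state of the ethoxycarbonyl member, 43%. As for the evenness of the two bond changes, at the transition state of the methoxy member, C3-C5 and C3-C6 are about equally far along. Along the path, the transition state is central in both members.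

Where does the step end? The reaction energy in electronic energy between the reactant and the product, each at its lowest located minimum at ωB97M-V/def2-TZVP//B3LYP-D3(BJ)/def2-SVP in the gas phase for the ethoxycarbonyl member, -0.2 kcal/mol, is lower than that for the methoxy member, 0.9 kcal/mol. Alongside these energies, the barrier in electronic energy above the reactant at its lowest located minimum at B3LYP-D3(BJ)/def2-SVP in the gas phase for the methoxy member, 30.3 kcal/mol, and that for the ethoxycarbonyl member, 29.5 kcal/mol, are about the same.

The charges remain, atom by atom. On the ester carbon, the charge on C3 at the transition state of the methoxy member, 0.51 e, and that at the transition state of the ethoxycarbonyl member, 0.51 e, are about the same. On C5, the atom that takes up the ester group, the charge on C5 at the transition state of the methoxy member, -0.17 e, is more negative than that at the transition state of the ethoxycarbonyl member, -0.13 e. At C6, the ring neighbour of C9, the charge on C6 at the transition state of the methoxy member, -0.02 e, is more negative than that at the transition state of the ethoxycarbonyl member, 0.04 e. Does the charge on C6 at the transition state go along with the barrier here?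

In this pair the lower barrier in electronic energy above the reactant at its lowest located minimum at ωB97M-V/def2-TZVP//B3LYP-D3(BJ)/def2-SVP in the gas phase goes with the more positive charge on C6 at the transition state.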